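Let me set the step down: `[C:8]([CH3:3])(C)([O:2][C:7](=[O:9])N(c1ccccc1)n1/c(=N/c2ccc(cc2)Cl)scc1-c1ccc(cc1)Cl)C>>C[C:8](=[CH2:3])C.c1c(ccc(c1)Cl)-c1n(/c(=N/c2ccc(Cl)cc2)sc1)N([C:7](=[O:2])[OH:9])c1ccccc1`. Read left to right, the step is a loss of isobutene from a tert-butyl carbamate.

The forecaster thought of a concerted cyclic elimination at first sight. I read the drawn change: O9-H3 forms, C8-O2 breaks, C3-H3 breaks. The forecaster reasoned that the carbonyl oxygen O9 would reach over and take H3 from a methyl group. It reasoned that the breaking of C8-O2 would belong to that same move. The forecaster judged the elimination to be strongly polar and asynchronous. It expected the tertiary carbon C8 to carry much positive charge. Its three alkyl groups should stabilise that charge. The forecaster reasoned that C8-O2 would therefore stretch well ahead of the proton transfer. It pictured a transition state like a tight ion pair, with the cation handing a proton to the carbonyl oxygen.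

I follow it to the nitrogen on C7. The forecaster thought that this nitrogen would share its lone pair with the phenyl group and, mistakenly, with the ring nitrogen, which has its own lone pair and withdraws inductively instead. It expected less donation into the carbonyl than in a simple carbamate. That should make O9 a slightly weaker base. The departing unit should also be a better leaving group. The forecaster expected these two effects to roughly cancel. The barrier should then be close to that of ordinary tert-butyl esters and carbamates. The forecaster reasoned that charge separation would get no support in the gas phase, and that the barrier should stay high. It expected C8-O2 to be strongly stretched. The forecaster reasoned that the methyl hydrogen would become acidic enough to move only once the cation-like centre had developed. It expected C3-H3 to be lengthened with the proton only partly transferred. The forecaster guessed one value for the barrier and one length for each of these two bonds.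

I commit to that and turn to the calculation. A neural network potential named OrbMol v2 supplied the geometries and energies. The potential imitates ωB97M-V with def2-TZVPD. Each electronic energy holds a correction from a small network taught on like steps at the potential's target DFT level. Gas-phase electronic energy is meant, counted from the reactant-side minimum. Between the two sides I note a reaction energy of 11.4 kcal/mol, between the two end minima, with the products still together as one complex. The climb itself comes out as a barrier of 38.7 kcal/mol. The blind guess of 39.0 kcal/mol for the barrier was 0.3 kcal/mol too high. A single initial conformer lies behind the barrier.

Next I take the bond at the tertiary carbon. I begin with a C8-O2 length of 1.47 Å at the path's reactant end. Against it stands C8-O2 at 2.30 Å at the saddle point. The forecast of 2.30 Å for C8-O2 proved right to the printed digit.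

I want a measure of each bond as well. GFN2-xTB supplied the bond orders, of Wiberg's kind. Around C8 the saddle point has a bond order of 0.14 for C8-O2 at the saddle point and a bond order of 1.38 for C8-C3. At C7 the two oxygens show a bond order of 1.36 for C7-O9 and a bond order of 1.50 for O2-C7.

Now the oxygen that receives the hydrogen. The optimised saddle point has O9-H3 measuring 1.43 Å in the transition structure and a bond order of 0.26 for O9-H3. The carbamic acid side has an O9-H3 separation of 0.98 Å in the path's last minimum.

One bond remains. The saddle point gives a bond order of 0.55 for C3-H3 at the saddle. I set C3-H3 at 1.09 Å in the path's first minimum beside C3-H3 of length 1.24 Å at the saddle. The guess of 1.27 Å for C3-H3 ended up 0.03 Å too long. Zero-point energy is not part of the electronic energies, and a hydrogen moves in this step.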